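The case begins with the two partners as drawn: `C/[CH:8]=[CH:3]\[CH:6]=[CH2:9].C1CC([CH:2]=[O:1])C1>>C[C@H:8]1[CH:3]=[CH:6][CH2:9][O:1][C@@H:2]1C1CCC1`. In the left-hand molecule a methyl group sits on C8, one end of the conjugated chain of C8, C3, C6 and C9, and the other end, C9, is a plain methylene end. The second molecule is an aldehyde: C2 is double-bonded to O1 and bears a cyclobutyl group. Both carbons that meet in C8-C2 therefore carry a substituent, whereas C9 and O1, the atoms of the other new bond, carry none.

As drawn, from left to right, this step is a hetero-Diels-Alder reaction of a diene with a heterodienophile.

Two bonds form, C8-C2 and C9-O1. C2-O1 drops to a single bond, as do C8-C3 and C6-C9, and C3-C6 rises to a double bond. The saddle point and the minima on both sides were optimised at B3LYP-D3(BJ)/def2-SVP, and every other level in this discussion is a single point on those geometries. At the saddle point the reacting atoms form a ring of six atoms, and the transition state is endo, with cyclobutyl as the reference group.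

Two questions are open. How far does the barrier of this step differ from level to level? And what reaction energy does each level give? The name of B3LYP-D3(BJ)/6-31G(d) differs from that of the geometry's level in the basis set alone; the name of ωB97M-V/def2-TZVP differs in both of its parts.

As a convention, unless something else is named, an energy here is an electronic energy at B3LYP-D3(BJ)/def2-SVP in the gas phase and a barrier is counted from the separated molecules. The shifts come before the values.

With B3LYP-D3(BJ)/def2-SVP as the reference, B3LYP-D3(BJ)/6-31G(d)//B3LYP-D3(BJ)/def2-SVP moves the barrier, counted from the separated molecules, by no more than 0.5 kcal/mol, in electronic energy in the gas phase: the two values count as about the same. The second shift belongs to the level that differs in both parts of its name: with B3LYP-D3(BJ)/def2-SVP as the reference, ωB97M-V/def2-TZVP//B3LYP-D3(BJ)/def2-SVP gives a barrier, counted from the separated molecules, that is 5.0 kcal/mol higher, in electronic energy in the gas phase.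

The barriers themselves remain to be stated. On the geometries optimised at B3LYP-D3(BJ)/def2-SVP, the saddle point's and those of the minima on both sides, the barrier in electronic energy above the separated molecules in the gas phase comes to 24.1 kcal/mol at B3LYP-D3(BJ)/def2-SVP, 23.6 kcal/mol at B3LYP-D3(BJ)/6-31G(d) and 29.1 kcal/mol at ωB97M-V/def2-TZVP.

Beyond the saddle point lies the product, `C[C@H:8]1[CH:3]=[CH:6][CH2:9][O:1][C@@H:2]1C1CCC1`, in which C8 and C2, the carbons bearing the methyl and cyclobutyl groups, are neighbours. What energy separates it from the starting molecules? The geometry's own level gives a reaction energy of -26.5 kcal/mol at B3LYP-D3(BJ)/def2-SVP in the gas phase, in electronic energy, between the separate, relaxed molecules of the two sides. Next comes a reaction energy of -25.9 kcal/mol at B3LYP-D3(BJ)/6-31G(d)//B3LYP-D3(BJ)/def2-SVP in the gas phase, in electronic energy, between the separate, relaxed molecules of the two sides. The last entry is a reaction energy of -27.5 kcal/mol at ωB97M-V/def2-TZVP//B3LYP-D3(BJ)/def2-SVP in the gas phase, in electronic energy, between the separate, relaxed molecules of the two sides.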